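The blind forecast for this step rested on two things, the drawn structures and the list of bonds that change, and it had no number of the calculation to go on. The step as drawn is `C[S@:9](=[O:1])[C:7](C)(CC1OCCO1)[CH3:2]>>C[S:9][OH:1].C[C:7](CC1OCCO1)=[CH2:2]`. As drawn, from left to right, this step is a sulfoxide syn elimination. On the left, sulfur S9 bears a methyl group and the oxygen O1, and it is joined to C7. That carbon carries S9, the methyl carbon C2 with its hydrogen H2, a second methyl group, and a methylene group leading to a dioxolane ring. On the right stand two molecules, `C[S:9][OH:1]` and `[CH2:2]=[C:7](C)CC1OCCO1`. Reading across, H2-C2 and C7-S9 break, H2-O1 forms, S9-O1 drops to a single bond, and C2-C7 rises to a double bond.

From these structures the forecaster reasoned that the step would run in one cyclic motion. The forecaster judged that the barrier would be governed mainly by the cost of stretching the carbon-sulfur bond and moving the hydrogen. The forecaster argued that a tertiary carbon-sulfur bond should be weak. It also expected the emerging disubstituted double bond to lower the barrier. The forecaster thought that the methyl origin of the hydrogen should count for less than the strength of the carbon-sulfur bond. The forecaster concluded that the barrier should lie somewhat under the value for simple alkyl sulfoxides. For the transition state, the forecaster pictured a well-stretched carbon-sulfur bond, since a tertiary carbon should let it go readily. It pictured the hydrogen between the methyl carbon and the oxygen, with its transfer partway along. The forecaster concluded that the transition state should lie centrally between reactant and products, with making and breaking both partway along.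

The calculation takes up these questions one at a time, the height of the climb first. Energies are given in electronic energy at M06-2X/def2-TZVP//B3LYP-D3(BJ)/def2-SVP in the gas phase and a barrier is counted from the reactant at its lowest located minimum, unless something else is named. For this step the calculation gives a barrier that comes to 33.3 kcal/mol in electronic energy above the reactant at its lowest located minimum at M06-2X/def2-TZVP//B3LYP-D3(BJ)/def2-SVP in the gas phase. The blind forecast of 29.0 kcal/mol for the barrier in electronic energy above the reactant at its lowest located minimum at M06-2X/def2-TZVP//B3LYP-D3(BJ)/def2-SVP in the gas phase lies 4.3 kcal/mol under the calculated value. Across the whole step the computed energies place a 16.6 kcal/mol reaction energy in electronic energy between the separate, relaxed molecules of the two sides at M06-2X/def2-TZVP//B3LYP-D3(BJ)/def2-SVP in the gas phase.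

The geometry of the saddle point comes next. On the carbon-sulfur side, the reactant has a C7-S9 distance of 1.91 Å at the reactant end of the path, and the optimised transition state has a C7-S9 distance of 2.51 Å at the transition state. The forecast of 2.35 Å for C7-S9 is 0.16 Å shorter than the calculated value. The hydrogen is the other centre of the motion. Its starting bond shows an H2-C2 distance of 1.10 Å at the reactant end of the path, and the saddle point shows an H2-C2 distance of 1.31 Å at the transition state. For the new bond to oxygen, the reference is an H2-O1 distance of 0.98 Å at the product end of the path, and the saddle point has an H2-O1 distance of 1.30 Å at the transition state. Regarding the oxygen-hydrogen distance, the forecast of 1.30 Å for H2-O1 is exactly the calculated value and counts as a hit.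

Distances alone leave open how far each bond has changed, and the electronic description comes in here. Bond orders are Wiberg bond orders in the IAO basis and charges are IAO charges, at B3LYP-D3(BJ)/def2-SVP. The two bonds to the migrating hydrogen carry a bond order of 0.39 for H2-O1 at the transition state and a bond order of 0.50 for H2-C2. The bond order of C7-S9 at the transition state, 0.35, is smaller than that of H2-C2, 0.50. The carbon-carbon bond of the new alkene shows a bond order of 1.34 for C2-C7 at the transition state.

The sulfinyl atoms can be followed as well. The reactant end has 1.00 e on S9 at the reactant end of the path, and the saddle point has 0.59 e on S9 at the transition state. The oxygen starts with -0.88 e on O1 at the reactant end of the path and stands at -0.70 e on O1 at the transition state.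

The last question is the place of the saddle point on the path. The path has a single stage. Along the path H2-C2 and H2-O1 change together. H2-O1 stands at 47% of its change in bond order at the transition state, and H2-C2 stands at 49% of its change in bond order. H2-C2 and H2-O1 are about equally far along at the transition state. For the carbon-sulfur bond, C7-S9 stands at 56% of its change in bond order at the transition state. On average the three forming and breaking bonds stand at 51% of their change in bond order. The blind forecast that the transition state would be central holds: the transition state is central.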